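`Fc1cccc([C:7]2=[C:9](C(F)(F)F)[C@@H:2]3CC[C@H:6]2[C:1]3=[O:3])c1>>[O+:3]#[C-:1].Fc1cccc([C:7]2=[CH:6]CC[CH:2]=[C:9]2C(F)(F)F)c1`

`FC(F)(F)[C:9]1=[C:7](c2ccco2)[C@H:6]2CC[C@@H:2]1[C:1]2=[O:3]>>[O+:3]#[C-:1].FC(F)(F)[C:9]1=[CH:2]CC[CH:6]=[C:7]1c1ccco1`

One class holds both reactions shown: taken from left to right as drawn, either one is a cheletropic loss of carbon monoxide from a cyclic ketone to a diene.

The single change between the two structures stands on C7: the 3-fluorophenyl member carries a 3-fluorophenyl group there, the 2-furyl member a 2-furyl group. The left-hand side of each reaction holds one molecule, a bicyclic ketone. Its carbonyl carbon C1, double-bonded to O3, forms a one-atom bridge between the bridgehead atoms C2 and C6. Two other bridges join C2 and C6: a pair of methylene groups and the doubly bonded pair C7 and C9, with C7 bonded to C6 and C9 bonded to C2. C9 bears a trifluoromethyl group. The right-hand side of each reaction holds two molecules: carbon monoxide, made up of C1 and O3, and a six-membered ring of C2, C6, C7, C9 and the two methylene carbons. C6-C1 and C2-C1 are gone. C6-C7 rises to a double bond, and C9-C2 rises to a double bond. C7-C9 drops to a single bond. C1-O3 is a triple bond on the right-hand side. On the left-hand side, the changed group sits on C7, an atom of the double bond to C9 and next to C6, one end of the broken C6-C1 bond. On the right-hand side, it sits on C7 of the diene, an end of the new C6-C7 double bond.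

The four numbers rest on the structures optimised at B3LYP-D3(BJ)/def2-SVP, on which the harmonic frequencies are computed at the same level; the four reaction energies are computed at B3LYP-D3(BJ)/def2-SVP for the gas phase; either member's reaction energy is a difference between the separate, relaxed molecules of the two sides: right-hand side less left-hand side; lower means more negative or less positive, and a lower member is named only where the two differ by more than 1.0 kcal/mol; a molecule's zero-point-corrected energy takes in, beside the electronic energy, the energy that its harmonic vibrations keep at absolute zero.

The reaction energies in electronic energy are 12.6 kcal/mol (the 3-fluorophenyl member) and 13.6 kcal/mol (the 2-furyl member): too close to call, the difference being 1.0 kcal/mol.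

In the zero-point-corrected energy the 3-fluorophenyl member shows a reaction energy of 8.5 kcal/mol, the 2-furyl member one of 9.8 kcal/mol: a difference of 1.3 kcal/mol, and the 3-fluorophenyl member lies lower.

The difference, the 2-furyl member's reaction energy less the 3-fluorophenyl member's, is what a formal exchange would cost or give: the 2-furyl member's reaction forwards together with the 3-fluorophenyl member's backwards.

The shifts from electronic energy to the zero-point-corrected energy are -4.1 kcal/mol (the 3-fluorophenyl member) and -3.8 kcal/mol (the 2-furyl member); the difference was +1.0 kcal/mol and becomes +1.3 kcal/mol: a change of 0.3 kcal/mol.

In this class, where 320 pairs of 264 reactions are counted, the median shift of a reaction energy is 4.1 kcal/mol in size, the median change of a difference 0.1 kcal/mol; eight in ten differences change by 0.3 kcal/mol or less; ranking is possible in electronic energy for 192 pairs: in the zero-point-corrected energy the ranking comes out the same in 178, opposite in none, too close to call in 14; this pair is one of the pairs counted for the class.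

Looking ahead to the next pair of this class, the difference in the zero-point-corrected energy can be put equal to the one in electronic energy, a rule that is off by 0.3 kcal/mol or less eight times out of ten; of the 192 ranked pairs the ranking survives in 178; for a single reaction energy the median shift is 4.1 kcal/mol: at least twice a difference's 0.1 kcal/mol; what is measured is the change of the kind of energy, not the error of the harmonic treatment.

In this pair the difference changes by 0.3 kcal/mol, within the rule's 0.3 kcal/mol; and a ranking is possible in the zero-point-corrected energy (the 3-fluorophenyl member lower) but not in electronic energy.

How often such an estimate holds was counted on some computed cases of the class; for further cases it may hold less often.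

The electronic reaction energies are better taken from ωB97M-V/def2-TZVP, which on the same geometries gives +8.1 kcal/mol for the 3-fluorophenyl member and +9.6 kcal/mol for the 2-furyl member.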